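The forecaster could see the drawing of the step, the bonds that change, the level of theory and the medium, and it could see no number from any calculation. The drawing is `C/[CH:5]=[CH:7]/[CH:6]=[CH2:9].c1coc(C[CH:8]=[O:1])n1>>C[C@H:5]1[CH:7]=[CH:6][CH2:9][O:1][C@H:8]1Cc1ncco1`. The step drawn here, read from left to right, is a hetero-Diels-Alder reaction of a diene with a heterodienophile. Partner A is `[CH2:9]=[CH:6]/[CH:7]=[CH:5]/C`, which bears C5, C6, C7 and C9, and partner B is `[O:1]=[CH:8]Cc1ncco1`, which bears O1 and C8.

Start with the atoms. Partner A has a methyl group on C5 at one end of its chain and a methylene end at C9. In partner B, C8 carries one hydrogen, the doubly bonded O1 and a methylene group that leads to the oxazole ring. Two bonds form, C5-C8 and C9-O1. C8-O1 drops to a single bond, C5-C7 and C6-C9 each drop to a single bond, and C7-C6 rises to a double bond. The product holds a six-membered ring made of C5, C7, C6, C9, O1 and C8.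

The forecaster reasoned that the aldehyde had only an alkyl group bearing the oxazole ring at its carbonyl, with no Lewis acid to help. The forecaster judged that a plain aldehyde would be a poor partner for a simple alkyl diene. It expected a barrier to match. It thought the methyl group on C5 would not lower that barrier much. The forecaster reasoned that C8 would be the electrophilic end of the carbonyl and, probably mistakenly, that C5 would be the nucleophilic end of the diene, whose methyl group should instead give that role to the far end, C9. It expected C5-C8 to be the tighter of the two new bonds at the transition state. The forecaster argued that the oxygen lone pair would repel the approaching alkene. It expected C9-O1 to stay the wider of the two for that reason. The forecaster concluded that the transition state should lie midway along the path and be central.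

Now for what the calculation gives. It follows the endo path, through a transition state in which the reacting atoms form a ring of six atoms. Unless the sentence names something else, read every energy as electronic energy at ωB97M-V/def2-TZVP on geometries from B3LYP-D3(BJ)/def2-SVP in the gas phase and every barrier as measured from the separated molecules.

How high is the climb? A first figure is a barrier of 17.8 kcal/mol in electronic energy above the separated molecules at B3LYP-D3(BJ)/def2-SVP in the gas phase. A second figure is a barrier of 22.9 kcal/mol in electronic energy above the separated molecules at ωB97M-V/def2-TZVP//B3LYP-D3(BJ)/def2-SVP in the gas phase. The blind forecast of 29.0 kcal/mol for the barrier in electronic energy above the separated molecules at ωB97M-V/def2-TZVP//B3LYP-D3(BJ)/def2-SVP in the gas phase was 6.1 kcal/mol too high. In the calculation, the path has a single stage. The step as a whole comes out with a -28.0 kcal/mol reaction energy in electronic energy between the separate, relaxed molecules of the two sides at ωB97M-V/def2-TZVP//B3LYP-D3(BJ)/def2-SVP in the gas phase.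

What does the climb pay for? On the cost of reshaping each molecule, the electronic distortion energy of partner A at B3LYP-D3(BJ)/def2-SVP in the gas phase, 28.0 kcal/mol, is larger than that of partner B, 16.1 kcal/mol. Against that cost stands an electronic interaction energy of -26.4 kcal/mol between the two distorted partners at the transition state at B3LYP-D3(BJ)/def2-SVP in the gas phase.

Next, the geometry of the saddle point. The optimised structure has a C5-C8 distance of 2.04 Å at the transition state. The forecast of 2.10 Å for C5-C8 was 0.06 Å too long, which counts as a hit. The product end of the path has a C5-C8 distance of 1.54 Å at the product end of the path. On the oxygen side, the structure shows a C9-O1 distance of 2.00 Å at the transition state. The forecast of 2.40 Å for C9-O1 was 0.40 Å too long. The product has a C9-O1 distance of 1.41 Å at the product end of the path. The motion across the saddle point is a single imaginary frequency of 555i cm-1. In that motion, C5-C8 makes up 56% of the stretching of the two forming bonds in the imaginary mode, and C9-O1 makes up 44% of the stretching of the two forming bonds in the imaginary mode.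

Then the electrons, where bond orders are Wiberg bond orders in the IAO basis and charges are IAO charges, at B3LYP-D3(BJ)/def2-SVP. Between the molecules, partner A has given up 0.21 e of charge at the transition state, and partner B has taken up 0.21 e of charge at the transition state. Along the diene chain the calculation has a bond order of 1.36 for C5-C7 at the transition state, a bond order of 1.44 for C7-C6 and a bond order of 1.45 for C6-C9. The carbonyl bond stands at a bond order of 1.42 for C8-O1. The new bonds carry a bond order of 0.48 for C5-C8 and a bond order of 0.39 for C9-O1. C5-C8 has covered 48% of the way to its product bond order, and C9-O1 has covered 39% of the way to its product bond order. On average the two forming bonds stand at 44% of their change in bond order. As to the place of this point on the path, the blind forecast that the transition state would be central holds: the saddle point is central.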